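Begin with me at the reactant end of the path, before any bond has started to change. You have two molecules there, and the whole step reads `[NH:5]=[NH+:6][NH-:4].CO[C:2]#[CH:9]>>CO[C:2]1=[CH:9][NH:5][NH:6][NH:4]1`. The step drawn here, read from left to right, is a 1,3-dipolar cycloaddition of an azimine to an alkyne.

Look at the azimine. What do you see? A chain of three nitrogens, N5, N6 and N4, each carrying one hydrogen. N5 is joined to N6 by a double bond, and N6 is joined to N4 by a single bond. The formal charges sit on the chain as well: plus on N6, minus on N4, so the molecule as a whole is neutral. N5 and N4 are the two ends of the chain.

Now the alkyne. Its triple bond joins C2 and C9. What sits on those two carbons? C9 is the terminal carbon and carries one hydrogen. C2 carries a methoxy group, bound through its oxygen, and no hydrogen. So the two carbons of the triple bond are different, and you have to ask which nitrogen goes to which carbon. The labels answer that. N5 goes to C9, the carbon with the hydrogen, and N4 goes to C2, the carbon with the methoxy group.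

Which bonds change? Two bonds form: N5-C9 and N4-C2. Nothing breaks outright. N5-N6 drops to a single bond, and C9-C2 drops to a double bond. N6-N4 is a single bond as drawn on both sides of the arrow. At the saddle point, the reacting atoms form a ring of five atoms.

And where does the path end? In one neutral molecule with no formal charges left. Walk round its ring: C2, C9, N5, N6, N4, and back to C2. The three nitrogens still stand in a row, each with its hydrogen. The methoxy group is still on C2, which now also holds N4 and keeps a double bond to C9. C9 still has its hydrogen and now holds N5.

Energies are electronic, at B3LYP-D3(BJ)/def2-SVP in the gas phase, counted from the complex of the two partners; how far a bond has come means the share made of its change in Wiberg bond order between the path's two ends. The step has a barrier of 18.6 kcal/mol and a reaction energy of -46.4 kcal/mol. At the saddle point N5-C9 measures 2.36 Å (bond order 0.29) and N4-C2 measures 1.99 Å (bond order 0.39). There the two forming bonds have come 33% of their way on the mean; in its class, 158 steps computed alike, the median is 30% and eight of ten lie between 28% and 32%: this step lies at the upper edge of that span, within a point of its end. Of these steps the half with a reaction energy of -51.5 kcal/mol or under has its saddle points at a median of 29%, the other half at 30%: within a point of each other: in this class the two halves do not part; this step is of the less downhill half. Three classes, computed alike and ordered by their median reaction energies, each with that median and, behind it, the median of how far the bonds have come at its saddle points: this step's own class, 158 steps: -51.5 kcal/mol, 30%; 195 steps of the kind a rearrangement of an isocyanide to a nitrile: -19.3 kcal/mol, 61%; 44 steps of the kind a loss of carbon dioxide from a 1,3,4-oxathiazol-2-one to a nitrile sulfide: +8.6 kcal/mol, 62%. On a next step of this step's class allow for 2 points to either side of the class's median: eight of ten or more of its steps lie within that.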